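`C/[C:2](O)=[C:6](/N)[CH:9](C)[OH:3]`

A: Begin with the ring in which the bonds change. At the saddle point the reacting atoms C2, C6, C9 and O3 form a ring of four atoms. The whole step is `C/[C:2](O)=[C:6](/N)[CH:9](C)[OH:3]>>C[C:2](O)([OH:3])/[C:6](N)=[CH:9]/C`.

B: Read it to me from the reactant, `C/[C:2](O)=[C:6](/N)[CH:9](C)[OH:3]`.

A: O3 is the hydroxyl oxygen on C9. C9 is joined to C6, which carries the amino group, and C6 is drawn with a double bond to C2. C2 already bears a hydroxyl group and a methyl group.

B: And in the product, `C[C:2](O)([OH:3])/[C:6](N)=[CH:9]/C`?

A: The hydroxyl group has changed carbon. C2-O3 forms and C9-O3 breaks. C6-C2 drops to a single bond, and C9-C6 rises to a double bond. C2 now carries two hydroxyl groups.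

B: So the oxygen crosses over a chain of three carbons while the double bond changes place. One bond forms, one breaks. How high is the saddle point for that, and does the product end lie below the reactant end?

A: For that we need a convention. Throughout, energies are given in electronic energy at B3LYP-D3(BJ)/def2-SVP in the gas phase, unless something else is named, and a barrier is counted from the minimum at the reactant end of the path. The geometries of the saddle point and of both minima come from that level too.

B: Then the barrier there, please.

A: The calculation finds a barrier in electronic energy above the minimum at the reactant end of the path at B3LYP-D3(BJ)/def2-SVP in the gas phase that comes to 57.5 kcal/mol.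

B: And the energy of the step?

A: Between the two ends there is a reaction energy in electronic energy between the minima at the two ends of the path at B3LYP-D3(BJ)/def2-SVP in the gas phase that comes to -5.7 kcal/mol.

B: A barrier in a paper is a barrier at some level. What do single points at the other levels give on those same structures?

A: Take them one by one. The next level yields a barrier in electronic energy above the minimum at the reactant end of the path at M06-2X/def2-TZVP//B3LYP-D3(BJ)/def2-SVP in the gas phase that comes to 62.2 kcal/mol.

B: How large is the shift against the geometry's own level?

A: Here, set against B3LYP-D3(BJ)/def2-SVP, M06-2X/def2-TZVP//B3LYP-D3(BJ)/def2-SVP raises the barrier, counted from the minimum at the reactant end of the path, by 4.7 kcal/mol, both in electronic energy in the gas phase.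

B: Its reaction energy?

A: The single points return a reaction energy in electronic energy between the minima at the two ends of the path at M06-2X/def2-TZVP//B3LYP-D3(BJ)/def2-SVP in the gas phase that comes to -6.8 kcal/mol.

B: Now the remaining level.

A: For the crossing of O3 it has a barrier in electronic energy above the minimum at the reactant end of the path at ωB97M-V/def2-TZVP//B3LYP-D3(BJ)/def2-SVP in the gas phase that comes to 57.7 kcal/mol.

B: And for the step as a whole?

A: It comes out with a reaction energy in electronic energy between the minima at the two ends of the path at ωB97M-V/def2-TZVP//B3LYP-D3(BJ)/def2-SVP in the gas phase that comes to -6.4 kcal/mol.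

B: Which leaves its shift of the barrier.

A: In this case, set against B3LYP-D3(BJ)/def2-SVP, ωB97M-V/def2-TZVP//B3LYP-D3(BJ)/def2-SVP moves the barrier, counted from the minimum at the reactant end of the path, by 0.1 kcal/mol, which counts as about the same, both in electronic energy in the gas phase.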